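Look first at what is drawn. You have `C[CH:6]=[N+:4]=[N-:1]`: C6 carries a methyl group and a hydrogen, and it is joined to N4, which is joined to the end nitrogen N1. You also have `c1coc([C:9]#[CH:7])n1`: the triple bond C7-C9 has a hydrogen on C7 and an oxazolyl ring on C9.

Which end meets which? Two bonds must form and a ring of five atoms closes, and the molecules can line up for that in two ways. One way is the substituted carbon at nitrogen path, `C[CH:6]=[N+:4]=[N-:1].c1coc([C:9]#[CH:7])n1>>C[C@H:6]1[N:4]=[N:1][C:9](c2ncco2)=[CH:7]1`: C6-C7 forms, N1-C9 forms, and C9 with its ring ends up bonded to nitrogen. The other way is the substituted carbon at carbon path, `C[CH:6]=[N+:4]=[N-:1].c1coc([C:9]#[CH:7])n1>>C[C@H:6]1[N:4]=[N:1][CH:7]=[C:9]1c1ncco1`: C6-C9 forms, N1-C7 forms, and C9 ends up bonded to the carbon with the methyl group. On both paths C6-N4 drops to a single bond and C7-C9 drops to a double bond.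

What would you bet on from these drawings alone? The forecaster reasoned that C6 would be the nucleophilic end of the dipole. It reasoned that the oxazolyl ring would place the larger lobe of the empty alkyne orbital on C7. The forecaster expected that C6 would pair best with C7 and that N1 would close onto C9. It argued that C6 bonding to C9 would also bring the methyl group close to the oxazolyl ring. The forecaster expected that the substituted carbon at nitrogen path would have the lower barrier, and it expected that a clear gap would separate the two.

A word on the numbers: unless something else is named, an energy here is an electronic energy at ωB97M-V/def2-TZVP on geometries from B3LYP-D3(BJ)/def2-SVP in the gas phase, and a barrier is counted from the separated molecules. On the order of the two barriers, the blind forecast that the substituted carbon at nitrogen path would have the lower barrier does not hold: the barrier in electronic energy above the separated molecules at ωB97M-V/def2-TZVP//B3LYP-D3(BJ)/def2-SVP in the gas phase on the substituted carbon at nitrogen path, 11.6 kcal/mol, is higher than that on the substituted carbon at carbon path, 8.5 kcal/mol. The blind forecast of 2.5 kcal/mol for the gap by which the substituted carbon at nitrogen path would lie below the other, both barriers taken in electronic energy above the separated molecules at ωB97M-V/def2-TZVP//B3LYP-D3(BJ)/def2-SVP in the gas phase, came out 5.6 kcal/mol too large.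

Where do the two paths stand, then, in the calculation? The barrier in electronic energy above the separated molecules at ωB97M-V/def2-TZVP//B3LYP-D3(BJ)/def2-SVP in the gas phase of the substituted carbon at carbon path lies 3.1 kcal/mol below that of the substituted carbon at nitrogen path. The substituted carbon at carbon path is favoured over the substituted carbon at nitrogen path, of the paths computed.

Now take the transition states themselves. In each one the reacting atoms C6, N4, N1, C7 and C9 form a ring of five atoms. How do you compare the two? The bond orders are of Wiberg's kind, in the IAO basis and the charges are IAO charges, at B3LYP-D3(BJ)/def2-SVP. The transition state is early in both paths, and the two paths are about the same in the mean share of their change in bond order that the two forming bonds have made, the charge on C6 and the charge on N1, all at the transition state.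

Where do they part? Take the balance between the two forming bonds: the synchronicity at the transition state of the substituted carbon at nitrogen path, 0.67, is smaller than that at the transition state of the substituted carbon at carbon path, 0.89. At the transition state of the substituted carbon at nitrogen path, C6-C7 is further along than N1-C9.

What about the two carbons of the former triple bond? On one path you find C7 with a charge of -0.20 e at the transition state of the substituted carbon at nitrogen path and C9 with a charge of -0.08 e. The other path has C9 with a charge of -0.10 e at the transition state of the substituted carbon at carbon path and C7 with a charge of -0.21 e.

And the products, the two rings? The reaction energy in electronic energy between the separate, relaxed molecules of the two sides at ωB97M-V/def2-TZVP//B3LYP-D3(BJ)/def2-SVP in the gas phase on the substituted carbon at carbon path, -64.4 kcal/mol, is lower than that on the substituted carbon at nitrogen path, -61.8 kcal/mol.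

Finish with one last pair of barriers: the barrier in electronic energy above the separated molecules at B3LYP-D3(BJ)/def2-SVP in the gas phase on the substituted carbon at carbon path, 5.2 kcal/mol, is lower than that on the substituted carbon at nitrogen path, 8.3 kcal/mol.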